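What sits on the reacting atoms can be read from the reaction as drawn: `C[CH2:3][OH:9].c1cncc(C[CH:8]=[O:1])c1>>C[CH:3]=[O:9].c1cncc(C[CH2:8][OH:1])c1`. On the left, C3 carries a methyl group, O9 and H3, and O9 in turn carries H9. C8 is a carbonyl carbon, double-bonded to O1, and its neighbour is a methylene group leading to a pyridine ring. That ring has six atoms, one of them nitrogen, and it is drawn alike on both sides. On the right, C3 is the carbonyl carbon of a two-carbon aldehyde, and C8 carries the former H3 and an O1 that now holds H9. Count what has to happen: H3-C8 and H9-O1 form, H3-C3 and O9-H9 break. C3-O9 rises to a double bond. C8-O1 drops to a single bond. As drawn, from left to right, this step is an uncatalysed transfer of two hydrogens from an alcohol to a carbonyl group.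

A sceptic asks next what any number here rests on. The saddle point and the minima on both sides were optimised at B3LYP-D3(BJ)/def2-SVP; PBE0-D3(BJ)/def2-SVP and ωB97M-V/def2-TZVP are single points on those geometries. Three questions are open. How high does the saddle point stand above the separated molecules? How far does that height differ from level to level? And does the balance between the two sides differ too?

Unless something else is named, an energy here is an electronic energy at B3LYP-D3(BJ)/def2-SVP in the gas phase and a barrier is counted from the separated molecules. Begin where the geometries come from. The calculation arrives there at a barrier that comes to 17.1 kcal/mol above the separated molecules, in electronic energy at B3LYP-D3(BJ)/def2-SVP in the gas phase. The balance of the step is a reaction energy that comes to -2.5 kcal/mol between the separate, relaxed molecules of the two sides, in electronic energy at B3LYP-D3(BJ)/def2-SVP in the gas phase.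

Does that barrier belong to the step, or to the level? Take another functional on the same basis set: what does PBE0-D3(BJ)/def2-SVP say? Its single points yield a barrier that comes to 15.0 kcal/mol above the separated molecules, in electronic energy at PBE0-D3(BJ)/def2-SVP//B3LYP-D3(BJ)/def2-SVP in the gas phase. In electronic energy in the gas phase, the change from B3LYP-D3(BJ)/def2-SVP to PBE0-D3(BJ)/def2-SVP//B3LYP-D3(BJ)/def2-SVP lowers the barrier, counted from the separated molecules, by 2.1 kcal/mol. For the two sides, the single points yield a reaction energy that comes to -2.6 kcal/mol between the separate, relaxed molecules of the two sides, in electronic energy at PBE0-D3(BJ)/def2-SVP//B3LYP-D3(BJ)/def2-SVP in the gas phase.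

The remaining level changes functional and basis set at once, and both changes have to be kept in view: what does ωB97M-V/def2-TZVP say? Its single points on the saddle point and the minima yield a barrier that comes to 26.2 kcal/mol above the separated molecules, in electronic energy at ωB97M-V/def2-TZVP//B3LYP-D3(BJ)/def2-SVP in the gas phase. Set against the geometry's own level, in electronic energy in the gas phase, the change from B3LYP-D3(BJ)/def2-SVP to ωB97M-V/def2-TZVP//B3LYP-D3(BJ)/def2-SVP raises the barrier, counted from the separated molecules, by 9.1 kcal/mol. And the two sides? The calculation closes with a reaction energy that comes to -2.5 kcal/mol between the separate, relaxed molecules of the two sides, in electronic energy at ωB97M-V/def2-TZVP//B3LYP-D3(BJ)/def2-SVP in the gas phase.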